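Start with the two molecules as drawn. In `COC(=O)[CH:5]=[N+:3]=[N-:6]`, C5 carries the methyl ester group and one hydrogen, and is joined through N3 to the terminal nitrogen N6. In `C[C:9]([N+](=O)[O-])=[CH2:4]`, C9 bears both a methyl group and the nitro group, while C4 is a plain methylene end. The product `COC(=O)[C@@H:5]1[N:3]=[N:6][C@@:9](C)([N+](=O)[O-])[CH2:4]1` tells us which ends meet: C5-C4 forms and N6-C9 forms, and C4-C9 and C5-N3 each drop to a single bond. The ester-bearing carbon is thus tied to the methylene end, and the terminal nitrogen to the carbon holding the nitro group. At the transition state the reacting atoms form a ring of five atoms.

How high is the climb to that saddle point, and what does a quoted barrier mean? A convention is needed before any value: unless something else is named, an energy here is an electronic energy at ωB97M-V/def2-TZVP on geometries from B3LYP-D3(BJ)/def2-SVP in the gas phase, and a barrier is counted from the separated molecules. For this cycloaddition the computed result is a barrier in electronic energy above the separated molecules at ωB97M-V/def2-TZVP//B3LYP-D3(BJ)/def2-SVP in the gas phase that comes to 13.7 kcal/mol.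

Now the kind of energy. With vibrations at their ground level counted in, we get a barrier in electronic energy with zero-point energy above the separated molecules at ωB97M-V/def2-TZVP//B3LYP-D3(BJ)/def2-SVP in the gas phase that comes to 15.0 kcal/mol. The enthalpy of activation is the heat content of the saddle point minus that of the starting materials, thermal energy included. Here it appears as a barrier in enthalpy above the separated molecules at ωB97M-V/def2-TZVP//B3LYP-D3(BJ)/def2-SVP in the gas phase that comes to 14.5 kcal/mol. What happens on moving to free energy? The answer is a barrier in free energy (harmonic, 1 atm) above the separated molecules at ωB97M-V/def2-TZVP//B3LYP-D3(BJ)/def2-SVP in the gas phase that comes to 27.6 kcal/mol. Treating the soft vibrations differently, one finds a barrier in free energy (low modes after Grimme, 1 atm) above the separated molecules at ωB97M-V/def2-TZVP//B3LYP-D3(BJ)/def2-SVP in the gas phase that comes to 28.5 kcal/mol. A change of standard state leaves a barrier in free energy (harmonic, 1 M) above the separated molecules at ωB97M-V/def2-TZVP//B3LYP-D3(BJ)/def2-SVP in the gas phase that comes to 25.7 kcal/mol, and with the other handling of the soft vibrations a barrier in free energy (low modes after Grimme, 1 M) above the separated molecules at ωB97M-V/def2-TZVP//B3LYP-D3(BJ)/def2-SVP in the gas phase that comes to 26.6 kcal/mol.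

Next, what do other methods say for the same saddle point? In the calculation, keeping the structures of the saddle point and of the minima on both sides as B3LYP-D3(BJ)/def2-SVP gave them, the barrier in electronic energy above the separated molecules in the gas phase is 9.9 kcal/mol at B3LYP-D3(BJ)/def2-SVP, 12.2 kcal/mol at M06-2X/6-311+G(d,p), 12.8 kcal/mol at ωB97X-D/def2-SVP and 13.7 kcal/mol at ωB97M-V/def2-TZVP. Pairwise, set against B3LYP-D3(BJ)/def2-SVP, M06-2X/6-311+G(d,p)//B3LYP-D3(BJ)/def2-SVP raises the barrier, counted from the separated molecules, by 2.3 kcal/mol, both in electronic energy in the gas phase. Likewise, set against B3LYP-D3(BJ)/def2-SVP, ωB97X-D/def2-SVP//B3LYP-D3(BJ)/def2-SVP raises the barrier, counted from the separated molecules, by 3.0 kcal/mol, both in electronic energy in the gas phase.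

Finally the surroundings, with two solvents and two models for each. For toluene, going from the gas phase to a conductor-like polarizable continuum model of toluene at B3LYP-D3(BJ)/def2-SVP, in electronic energy, moves the barrier, counted from the separated molecules, by 0.1 kcal/mol, which counts as about the same. With the second model, going from the gas phase to the SMD (solvation model based on density) continuum model of toluene at B3LYP-D3(BJ)/def2-SVP, in electronic energy, moves the barrier, counted from the separated molecules, by 0.6 kcal/mol, which counts as about the same. For acetonitrile, going from the gas phase to a conductor-like polarizable continuum model of acetonitrile at B3LYP-D3(BJ)/def2-SVP, in electronic energy, moves the barrier, counted from the separated molecules, by 0.3 kcal/mol, which counts as about the same. With the second model, going from the gas phase to the SMD (solvation model based on density) continuum model of acetonitrile at B3LYP-D3(BJ)/def2-SVP, in electronic energy, lowers the barrier, counted from the separated molecules, by 1.5 kcal/mol.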